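`Cc1ccc([N+:4]([BH-:8](C)C)=[CH2:9])cc1`

Boron B8 carries two methyl groups and the hydrogen H8, nitrogen N4 carries the methylene end C9 and a benzene ring that has a methyl group para to N4, and B8 and N4 are bonded to each other: `Cc1ccc([N+:4]([BH-:8](C)C)=[CH2:9])cc1>>Cc1ccc([N:4]([B:8](C)C)[CH3:9])cc1`. As drawn, from left to right, this step is a hydride shift from boron to carbon in the Lewis adduct of a borane and an imine. The step starts from the Lewis adduct of the borane and the imine, and the B-N bond stays; the saddle point and the path are computed here for that adduct alone, in the gas phase. In the reactant N4 bears the formal positive charge and B8 the formal negative charge. C9 is joined to N4 by a double bond and bears two hydrogens. B8 and C9 are both bonded to N4 and not to each other, so H8 has to pass from one neighbour of N4 to the other. The B8-H8 bond breaks and the H8-C9 bond forms, and C9-N4 drops to a single bond. In the product C9 is a methyl group on N4, B8 has three substituents, namely two methyl groups and N4, and the molecule carries no formal charges. Gas phase, electronic energies, barriers from the reactant at its lowest located minimum; the geometries come from B3LYP-D3(BJ)/def2-SVP. 26.3 kcal/mol at M06-2X/def2-TZVP, 25.9 kcal/mol at ωB97M-V/def2-TZVP: this step's barrier moves by -0.4 kcal/mol between the two. Computed alike, 108 steps of its class show a median move of -0.5 kcal/mol; between -0.9 kcal/mol and +0.3 kcal/mol fall eight of ten moves: this step lies inside that span. Little comes from the class's median move, -0.5 kcal/mol, so look to the allowance; for a next step computed alike, put the ωB97M-V/def2-TZVP barrier at the M06-2X/def2-TZVP barrier plus the class's median, allowance 0.8 kcal/mol: eight of ten or more of the steps counted came within the allowance. With nothing added this step's barriers at M06-2X/def2-TZVP and at ωB97M-V/def2-TZVP lie 0.4 kcal/mol apart; the median puts the sum at 25.8 kcal/mol, a distance of 0.1 kcal/mol: within the allowance. This step belongs to the 108 steps counted.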